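Note to self, groups on the reacting atoms as drawn in `C[C-:1]1O[C:6](N)=[N+:7](C)[C@@H:4]1O>>C/[C:1](O/[C:6](N)=[N:7]/C)=[CH:4]\O`: C1 carries a methyl group, C4 a hydroxyl group and one hydrogen, N7 another methyl group, and C6 an amino group. What changes in this step is this: a carbon-nitrogen bond breaks and a carbon-carbon single bond becomes a double bond; the class of this step holds steps that start from one molecule, taken from a public data set and computed anew, that share one pattern of such changes with it. The class takes in which changing bonds share an atom and leaves out all else in a structure; in size the members go up to 10 non-hydrogen atoms.

The reactant is one neutral molecule with two formal charges: minus on C1, plus on N7. Its five-membered ring runs from C1 through the ring oxygen to C6, on to N7, then C4, and closes back on C1. C6 and N7 share the ring's double bond. C1 and C4 are neighbours joined by a single bond, the negative charge on one and the hydroxyl group on the other. C4 is the one stereocentre drawn, and it is bonded directly to the positive nitrogen. In this step C4-N7 breaks and the ring opens. C1-C4 rises to a double bond. The product is an open chain with no formal charges. New in it is the double bond between C1 and C4: C1 now bears its methyl group and the oxygen, C4 its hydroxyl group and hydrogen, and N7 has two neighbours, C6 and its methyl group.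

Measured from the minimum at the reactant end of the path, the two barriers share one level, B3LYP-D3(BJ)/def2-SVP in the gas phase, which also gave geometries and harmonic frequencies; in this class one molecule passes through the saddle point. A barrier with zero-point energy is the electronic barrier plus the change in the energy that vibrations retain at absolute zero. With zero-point energy the barrier of this step reads 5.0 kcal/mol, in electronic energy 5.9 kcal/mol: they differ by the correction, -0.9 kcal/mol. 74 steps counted for the class: a median correction of -1.1 kcal/mol, four in five between -1.4 kcal/mol and -0.7 kcal/mol; this step's correction lies inside that range. A margin of 0.4 kcal/mol around the electronic barrier less 1.1 kcal/mol took in at least four in five of these steps: keep it for a further step. 5.9 kcal/mol less 1.1 kcal/mol leaves 4.8 kcal/mol; computed: 5.0 kcal/mol; the gap, 0.2 kcal/mol, lies inside the margin.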